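Start with the groups on the reacting atoms: in `C[C:7](=O)[C:3](C)(C)[C:4](C)(C)[NH2:6]>>C[C:3](C)=[C:4](C)C.C[C:7](=O)[NH2:6]` an acetyl group sits on C3 and an amino group sits on C4. A carbon-nitrogen bond forms, a carbon-carbon bond breaks, a carbon-nitrogen bond breaks and a carbon-carbon single bond becomes a double bond: this pattern the step shares with the other members of its class, steps that start from one molecule, all from two public data sets, all recomputed alike. For the class it counts which bonds change and which of them share an atom, nothing else in the molecule; no member has more than 10 non-hydrogen atoms.

The starting molecule is a single open-chain amino ketone. C7 is the carbonyl carbon: it bears the oxygen, one methyl group and C3. C3 is a quaternary carbon, bearing two methyl groups, C7 and C4. Its neighbour C4 is quaternary as well, with two methyl groups, C3 and N6. Neither C3 nor C4 carries a hydrogen. N6 is a primary amine nitrogen with two hydrogens, joined to the chain at C4 alone. The run N6, C4, C3, C7 is a chain of three single bonds, and two carbons lie between the nitrogen and the carbonyl carbon.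

C7-N6 is the new bond, and it forms between the amine nitrogen and the carbonyl carbon. C3-C7 breaks, which parts the acetyl carbon from the skeleton. C4-N6 breaks, which takes the nitrogen off C4. C3-C4 rises to a double bond. At the saddle point the reacting atoms C3, C4, N6 and C7 form a ring of four atoms. One molecule gives two: `C[C:3](C)=[C:4](C)C`, an alkene whose C3 and C4 each bear two methyl groups, and `C[C:7]([NH2:6])=O`, acetamide, in which C7 now bears N6 beside its oxygen and methyl group.

Gas phase, electronic energies, barriers from the minimum at the reactant end of the path; the geometries come from B3LYP-D3(BJ)/def2-SVP. -0.8 kcal/mol: by so much this step's barrier moves from M06-2X/def2-TZVP, 61.2 kcal/mol, to ωB97M-V/def2-TZVP, 60.4 kcal/mol. Of its class 419 steps are computed alike: for them that move has a median of +0.1 kcal/mol, and eight of ten lie between -1.2 kcal/mol and +1.2 kcal/mol: this step lies inside that span. In the median the class hardly moves, by +0.1 kcal/mol: what matters is the allowance; the barrier at ωB97M-V/def2-TZVP of a next step computed alike is estimated by its barrier at M06-2X/def2-TZVP with the class's median added, give or take 1.3 kcal/mol: of the steps counted, eight of ten or more bear that out. For this step the sum of 61.2 kcal/mol and the median is 61.3 kcal/mol; the barrier at ωB97M-V/def2-TZVP is 60.4 kcal/mol, 0.9 kcal/mol away, within the allowance; without the median the distance is 0.8 kcal/mol; here the barrier at M06-2X/def2-TZVP taken as it is lies nearer than the sum. This step belongs to the 419 steps counted.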